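`FC(F)(F)[C:6]#[N+:4][O-:5].CN(c1ccccc1)[C:2]#[N:8]`

On the left I see a trifluoromethyl group on C6 of `FC(F)(F)[C:6]#[N+:4][O-:5]`, and on C2 of `CN(c1ccccc1)[C:2]#[N:8]` an amine nitrogen that carries a methyl group and a phenyl ring. The whole step is drawn as `FC(F)(F)[C:6]#[N+:4][O-:5].CN(c1ccccc1)[C:2]#[N:8]>>CN(c1ccccc1)[c:2]1[o:5][n:4][c:6](C(F)(F)F)[n:8]1`. The step drawn here, read from left to right, is a 1,3-dipolar cycloaddition of a nitrile oxide to a cyano group.

In the nitrile oxide, C6 is tied to N4 by a triple bond, and N4 has a single bond to O5; the drawing puts a formal plus charge on N4 and a formal minus charge on O5. In the other starting molecule, C2 and N8 share the triple bond of the cyano group, and there are no formal charges anywhere. On the right stands one neutral molecule, `CN(c1ccccc1)[c:2]1[o:5][n:4][c:6](C(F)(F)F)[n:8]1`, with a five-membered ring made of C2, O5, N4, C6 and N8. Two bonds are new on this side: C6-N8 forms, joining the two molecules through the cyano nitrogen, and O5-C2 forms, joining them through the cyano carbon. No drawn bond breaks outright. Written out with alternating bonds in the ring, C6-N4 drops to a double bond and N8-C2 drops to a double bond. N4 and O5 carry no formal charges on the product side.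

Both reaction energies are differences between the separate, relaxed molecules of the two sides, product side less reactant side; a single level serves throughout, B3LYP-D3(BJ)/def2-SVP in the gas phase, for geometries and harmonic frequencies too; throughout this class two molecules become one; free energies are for ideal gases at 298.15 K, each species at 1 atm. For this step the calculation gives a reaction energy of -64.6 kcal/mol in electronic energy and of -46.0 kcal/mol in free energy: its correction is +18.6 kcal/mol. Two molecules end as one, so free motion has turned into vibration: the entropy term alone comes to +15.8 kcal/mol; zero-point energy and thermal enthalpy make up the other +2.8 kcal/mol of the correction. For the 22,021 computed steps of whatever class in which two molecules become one, the largest with 28 non-hydrogen atoms, the corrections centre on a median of +18.1 kcal/mol, with four in five between +16.1 kcal/mol and +19.7 kcal/mol; so a step of no known class is estimated by its electronic reaction energy plus 18.1 kcal/mol, with 2.0 kcal/mol as the margin. That count is mostly of cycloadditions, though, and a whole class of any kind can lie outside its margin, often at about 15 kcal/mol. Among 66 counted steps of this class the median correction is +17.4 kcal/mol; +16.2 kcal/mol to +18.4 kcal/mol holds four in five; this step lies over that range. For a further step of the class: add 17.4 kcal/mol to its electronic reaction energy to obtain the one in free energy; margin 1.2 kcal/mol, that range's farthest reach from its median; both margins are on the correction between the two kinds of energy, neither on the level's own error. For this step the count of molecules alone leads to -46.5 kcal/mol, the calculation to -46.0 kcal/mol: a gap of 0.5 kcal/mol, inside the count's margin of 2.0 kcal/mol. With the class's median instead, -64.6 kcal/mol plus 17.4 kcal/mol makes -47.2 kcal/mol, 1.2 kcal/mol away from the computed -46.0 kcal/mol, inside the class's margin of 1.2 kcal/mol; of the two the rule by the count of molecules lands nearer; since the class's margin is the longer side of the class's range, a step beyond the end nearer the median can still lie inside that margin.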